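Let me start with what the forecaster had in hand. It could see the drawn structures and the bonds that change. It could see the level and the medium. It could see no number of the calculation, so it had no length, no charge and no energy.

Here is the step: `Fc1cc(F)cc(C[S:7][O:1][CH2:9][C:4]#[CH:3])c1>>Fc1cc(F)cc(C[S@:7]([CH:3]=[C:4]=[CH2:9])=[O:1])c1`.

The step drawn here, read from left to right, is a [2,3]-sigmatropic rearrangement of a propargylic sulfenate to an allenyl sulfoxide.

I read the left side atom by atom. S7 carries a benzyl carbon, and the ring of that benzyl group bears two fluorines. S7 is also bonded to O1. O1 is bonded to C9, a methylene carbon. C9 is bonded to C4, and C4 is triply bonded to C3, the terminal carbon.

Now the right side. S7 is bonded to C3 and still holds O1. C3, C4 and C9 form a chain of two cumulated double bonds. So C3-S7 forms and C9-O1 breaks. O1-S7 rises to a double bond. C4-C9 rises to a double bond. C3-C4 goes from triple to double as drawn. The path from S7 through O1, C9 and C4 to C3 closes a ring of five atoms.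

That much is plain reading. Now the forecaster's reasoning, kept apart from anything computed. The forecaster reasoned that the gain at sulfur would outweigh the cost of the allene. It reasoned that the step should release energy. It concluded that the transition state should be early.

The forecaster thought sulfur large and soft. It reasoned that bonding contact with C3 should set in at long range. The forecaster assumed the fluorinated ring would nudge the barrier up slightly. The forecaster judged that the step should run easily at or below room temperature. It guessed one figure for each of the two lengths and one for the barrier.

Now the calculation. My opening question is geometry, and I take C3-S7. The path ends with C3-S7 measuring 1.83 Å at the product end of the path. The saddle point has C3-S7 measuring 2.35 Å at the transition state. The forecast of 2.45 Å for C3-S7 came out 0.10 Å too long, which counts as a hit.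

The bond that breaks is my next stop. It begins with C9-O1 measuring 1.43 Å at the reactant end of the path. The optimised saddle point has C9-O1 measuring 1.86 Å at the transition state. The forecast of 1.95 Å for C9-O1 came out 0.09 Å too long, which counts as a hit.

Lengths alone leave one question open: how far has each bond come? For that I need bond orders. The bond orders are of Wiberg's kind, in the IAO basis and the charges are IAO charges. The saddle point carries a C3-S7 bond order of 0.37 at the transition state and a C9-O1 bond order of 0.50. The bonds of the chain and of the sulfur centre stand at a C4-C9 bond order of 1.38, an O1-S7 bond order of 1.13 and a C3-C4 bond order of 2.40.

Now I convert those orders into progress. C3-S7 has covered 45% of the way to its product bond order. C9-O1 has covered 47% of the way to its product bond order. At the transition state, C9-O1 and C3-S7 are about equally far along. On average the two forming and breaking bonds stand at 46% of their change in bond order at the transition state. The calculation also assigns a synchronicity of 0.97 at the transition state. The blind forecast that the transition state would be early does not hold: this is a central transition state.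

And the course of the path? Along the path the bonds change in one stage.

Then the charges, each beside its starting value. S7 carries 0.33 e on S7 at the reactant end of the path and 0.64 e on S7 at the transition state. O1 carries -0.50 e on O1 at the reactant end of the path and -0.63 e on O1 at the transition state. C9 carries -0.05 e on C9 at the reactant end of the path and -0.13 e on C9 at the transition state.

That leaves the height of the climb. I fix the convention now. Unless something else is named, an energy here is an electronic energy with zero-point energy at B3LYP-D3(BJ)/def2-SVP in the gas phase, and a barrier is counted from the reactant at its lowest located minimum.

Does the medium move the climb? Going from the gas phase to the SMD (solvation model based on density) continuum model of acetonitrile at B3LYP-D3(BJ)/def2-SVP, in electronic energy, moves the barrier, counted from the reactant at its lowest located minimum, by 0.3 kcal/mol, which counts as about the same. Going from the gas phase to the SMD (solvation model based on density) continuum model of toluene at B3LYP-D3(BJ)/def2-SVP, in electronic energy, moves the barrier, counted from the reactant at its lowest located minimum, by 0.0 kcal/mol, which counts as about the same.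

Next I try other functionals on the same structures. One of them gives a barrier in electronic energy with zero-point energy above the reactant at its lowest located minimum at M06-2X/def2-TZVP//B3LYP-D3(BJ)/def2-SVP in the gas phase that comes to 24.3 kcal/mol. Another gives a barrier in electronic energy with zero-point energy above the reactant at its lowest located minimum at ωB97M-V/def2-TZVP//B3LYP-D3(BJ)/def2-SVP in the gas phase that comes to 22.6 kcal/mol. A third gives a barrier in electronic energy with zero-point energy above the reactant at its lowest located minimum at ωB97X-D/6-311+G(d,p)//B3LYP-D3(BJ)/def2-SVP in the gas phase that comes to 24.8 kcal/mol.

One figure remains, the one I came for. The climb comes out as a barrier in electronic energy with zero-point energy above the reactant at its lowest located minimum at B3LYP-D3(BJ)/def2-SVP in the gas phase that comes to 20.4 kcal/mol. The blind forecast of 17.0 kcal/mol for the barrier in electronic energy with zero-point energy above the reactant at its lowest located minimum at B3LYP-D3(BJ)/def2-SVP in the gas phase came out 3.4 kcal/mol too low.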